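Notes to self on the step `[H]/[N:1]=[CH:9]/[N:7]=[C:6]=O.N=[CH2:2]>>[H]/N=[CH:2]\[C:6](=O)/[N:7]=[CH:9]\[NH2:1]`. What the forecaster could see: the drawn structures of both reactants and of the product, the named atoms, the bonds that change, and which kind of barrier was asked for. What it could see nothing of: any energy, any length, any bond order from the calculation. Everything in its reasoning comes from the drawings alone.

Names, to keep them straight: partner A is `[CH2:2]=N`, which bears C2 and H2, and partner B is `[H]/[N:1]=[CH:9]/[N:7]=[C:6]=O`, which bears N1, C6, N7 and C9. Reading the drawings, the new bond C6-C2 forms between the two molecules. The bond N1-H2 forms as well, and C2-H2 breaks. That moves one hydrogen from carbon to nitrogen across the gap between the molecules. The reacting atoms close a ring of six atoms at the saddle point, running through H2, C2, C6, N7, C9 and N1. The product is one open chain, `[H]/N=[CH:2]\[C:6](=O)/[N:7]=[CH:9]\[NH2:1]`, with an amino end where N1 was an imine nitrogen.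

Now the forecast, shortened. The forecaster pictured the step as a group transfer of the ene type through that ring. The forecaster judged the heavy-atom side to be well prepared, because it thought the isocyanate carbon would accept a carbon partner readily and that the terminal imine nitrogen would take a hydrogen decently. The forecaster thought the bond to be broken was the problem: a hydrogen on the unsaturated carbon of a bare imine should be strongly bound, and the forecaster assumed that nothing next to it would weaken that bond. The forecaster also reasoned that the imine carbon would be a poor nucleophile. It expected the cleavage of this bond to be the main cost, and it expected a barrier above that of an ordinary ene step. For the geometry, the forecaster reasoned that the hydrogen should sit about midway between its old and its new atom. The carbon-carbon contact was expected to be still long, since the forecaster thought the isocyanate carbon would be reached easily. From this the forecaster concluded that the saddle point should lie in the middle region of the path.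

On to the calculation, geometry before energies. The optimised saddle point has a C6-C2 distance of 2.10 Å at the transition state, against a C6-C2 distance of 1.51 Å at the product end of the path. On that carbon-carbon contact: the blind forecast of 2.05 Å for C6-C2 at the transition state was 0.05 Å too short, which counts as a hit. The bond that breaks starts from a C2-H2 distance of 1.11 Å at the reactant end of the path, and the saddle point shows a C2-H2 distance of 1.36 Å at the transition state. The forecast of 1.35 Å for C2-H2 was 0.01 Å too short, which counts as a hit. On the other side of the hydrogen, the structure has an N1-H2 distance of 1.34 Å, to be set beside an N1-H2 distance of 1.02 Å at the product end of the path.

Lengths are one measure of how far a bond has come; bond orders are another. A convention is needed here: by bond order is meant the Wiberg bond order in the IAO basis, by charge the IAO charge, at B3LYP-D3(BJ)/def2-SVP. For the new carbon-carbon bond, C6-C2 stands at 34% of its change in bond order at the transition state. For the two bonds to the hydrogen, N1-H2 stands at 49% of its change in bond order, and C2-H2 stands at 52% of its change in bond order. Over all three, the three forming and breaking bonds have made 45% of their change in bond order on average. As for where the saddle point lies on the path, the blind forecast that the transition state would be central holds: the transition state is central.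

The charge that passes between the molecules is worth a line too: partner A has given up 0.06 e of charge at the transition state.

Energies come at the end. The convention: what follows is electronic energy at ωB97M-V/def2-TZVP on geometries from B3LYP-D3(BJ)/def2-SVP in the gas phase wherever nothing else is named, with each barrier counted from the complex of the two partners. I want the cost split by molecule, so I note that the 24.8 kcal/mol of electronic energy to distort partner A, the 21.1 kcal/mol of electronic energy to distort partner B and the electronic interaction energy of -11.8 kcal/mol between them add up to the barrier of 34.1 kcal/mol in electronic energy above the separated molecules at B3LYP-D3(BJ)/def2-SVP in the gas phase. The end of the path is reached with a reaction energy in electronic energy between the minima at the two ends of the path at ωB97M-V/def2-TZVP//B3LYP-D3(BJ)/def2-SVP in the gas phase that comes to -23.1 kcal/mol. What remains is the climb itself, for which the calculation gives a 43.1 kcal/mol barrier in electronic energy above the complex of the two partners at ωB97M-V/def2-TZVP//B3LYP-D3(BJ)/def2-SVP in the gas phase. Set against this number, the blind forecast of 38.0 kcal/mol for the barrier in electronic energy above the complex of the two partners at ωB97M-V/def2-TZVP//B3LYP-D3(BJ)/def2-SVP in the gas phase was 5.1 kcal/mol too low.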